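`CO[C:1]1=[N:3][C@@H:6]([N+](=O)[O-])[CH2:9]1`

Before any energy, look at the drawing and at what hangs on the ring. The reactant is a ring of four atoms. C1 carries a methoxy group and is double-bonded to N3. C6 carries a nitro group and one hydrogen. C9 is a methylene that bridges C6 and C1. Here is the step as drawn: `CO[C:1]1=[N:3][C@@H:6]([N+](=O)[O-])[CH2:9]1>>CO[C:1](/[N:3]=[CH:6]\[N+](=O)[O-])=[CH2:9]`.

What has to change? Compare the two sides atom by atom. C9-C6 breaks, and that opens the ring. C9-C1 rises to a double bond. N3-C6 rises to a double bond. C1-N3 drops to a single bond. The methoxy group stays on C1 and the nitro group stays on C6. The step drawn here, read from left to right, is a four-electron ring opening of a 1-azetine.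

So what do you want to know next? How high is the saddle point of this step? When somebody quotes "the barrier", does the figure change with the method applied to the same structures? Does it change with the surroundings? And where does the step end?

Let us fix the convention first: energies are given in electronic energy at ωB97M-V/def2-TZVP//B3LYP-D3(BJ)/def2-SVP in the gas phase, unless something else is named, and a barrier is counted from the reactant at its lowest located minimum. The step faces a barrier of 41.5 kcal/mol in electronic energy above the reactant at its lowest located minimum at ωB97M-V/def2-TZVP//B3LYP-D3(BJ)/def2-SVP in the gas phase.

Now hold the structures still and change only the method. Keeping the structures of the saddle point and of the minima on both sides as B3LYP-D3(BJ)/def2-SVP gave them, the barrier in electronic energy above the reactant at its lowest located minimum in the gas phase is 36.1 kcal/mol at B3LYP-D3(BJ)/def2-SVP, 36.9 kcal/mol at B3LYP-D3(BJ)/6-31G(d), 41.6 kcal/mol at M06-2X/6-31G(d), 42.8 kcal/mol at ωB97X-D/def2-TZVP and 41.5 kcal/mol at ωB97M-V/def2-TZVP. How does each entry stand against the level that supplied the geometries? Take them in turn. In electronic energy in the gas phase, the change from B3LYP-D3(BJ)/def2-SVP to B3LYP-D3(BJ)/6-31G(d)//B3LYP-D3(BJ)/def2-SVP moves the barrier, counted from the reactant at its lowest located minimum, by 0.8 kcal/mol, which counts as about the same. Next, in electronic energy in the gas phase, the change from B3LYP-D3(BJ)/def2-SVP to M06-2X/6-31G(d)//B3LYP-D3(BJ)/def2-SVP raises the barrier, counted from the reactant at its lowest located minimum, by 5.5 kcal/mol. And then, in electronic energy in the gas phase, the change from B3LYP-D3(BJ)/def2-SVP to ωB97X-D/def2-TZVP//B3LYP-D3(BJ)/def2-SVP raises the barrier, counted from the reactant at its lowest located minimum, by 6.7 kcal/mol.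

What about the surroundings? Four entries answer that, one at a time. Going from the gas phase to a conductor-like polarizable continuum model of acetonitrile at B3LYP-D3(BJ)/def2-SVP, in electronic energy, raises the barrier, counted from the reactant at its lowest located minimum, by 1.7 kcal/mol. Its partner model gives the second entry: going from the gas phase to the SMD (solvation model based on density) continuum model of acetonitrile at B3LYP-D3(BJ)/def2-SVP, in electronic energy, raises the barrier, counted from the reactant at its lowest located minimum, by 2.2 kcal/mol. Now change the solvent. Going from the gas phase to a conductor-like polarizable continuum model of toluene at B3LYP-D3(BJ)/def2-SVP, in electronic energy, moves the barrier, counted from the reactant at its lowest located minimum, by 0.9 kcal/mol, which counts as about the same. For the remaining model, going from the gas phase to the SMD (solvation model based on density) continuum model of toluene at B3LYP-D3(BJ)/def2-SVP, in electronic energy, raises the barrier, counted from the reactant at its lowest located minimum, by 1.1 kcal/mol.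

One question is left: where does the step lead? Look at the right-hand side of the drawing. The ring is gone, C1 carries the methoxy group beside a terminal methylene, and N3 is double-bonded to C6, which keeps the nitro group.

The step has a reaction energy of 17.3 kcal/mol in electronic energy between the minima at the two ends of the path at ωB97M-V/def2-TZVP//B3LYP-D3(BJ)/def2-SVP in the gas phase. The path shows a reaction energy of 11.8 kcal/mol in electronic energy between the minima at the two ends of the path at B3LYP-D3(BJ)/def2-SVP in the gas phase.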